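Look first at what sits on the reacting atoms of `CCO[C@@H:3]([CH2:5][CH:6]=[CH2:4])[CH:9]=[CH2:7]`. C3 carries an ethoxy group, a vinyl group through C9 and an allyl group through C5. The two chain ends, C4 and C7, are plain methylene carbons. What has to happen to reach `CCO/[CH:3]=[CH:9]/[CH2:7][CH2:4][CH:6]=[CH2:5]`? C4-C7 forms and C5-C3 breaks. C6-C5 rises to a double bond and C3-C9 rises to a double bond. C4-C6 drops to a single bond and C9-C7 drops to a single bond. At the transition state the reacting atoms form a ring of six atoms, a chair.

How high would you put the climb from the structures alone? The forecaster reasoned that the ethoxy group on C3 should steady the character developing where the sigma bond cleaves. It therefore expected a barrier somewhat under that of the unsubstituted parent. For the reaction energy, the forecaster argued that the oxygen lone pair would donate into the new, more substituted double bond, so that the step should release energy.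

Now you need a convention: what follows is electronic energy at ωB97M-V/def2-TZVP on geometries from B3LYP-D3(BJ)/def2-SVP in the gas phase wherever nothing else is named, with each barrier counted from the reactant at its lowest located minimum. For this saddle point the calculation finds a 39.4 kcal/mol barrier in electronic energy above the reactant at its lowest located minimum at ωB97M-V/def2-TZVP//B3LYP-D3(BJ)/def2-SVP in the gas phase. On the height of the climb, the blind forecast of 31.0 kcal/mol for the barrier in electronic energy above the reactant at its lowest located minimum at ωB97M-V/def2-TZVP//B3LYP-D3(BJ)/def2-SVP in the gas phase came out 8.4 kcal/mol too low. The blind forecast of -6.0 kcal/mol for the reaction energy in electronic energy between the separate, relaxed molecules of the two sides at ωB97M-V/def2-TZVP//B3LYP-D3(BJ)/def2-SVP in the gas phase came out 3.2 kcal/mol too low.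

Which other numbers carry the name barrier? Walk through the kinds of energy. Zero-point energy comes next, with a 38.7 kcal/mol barrier in electronic energy with zero-point energy above the reactant at its lowest located minimum at ωB97M-V/def2-TZVP//B3LYP-D3(BJ)/def2-SVP in the gas phase. Then you meet a 38.0 kcal/mol barrier in enthalpy above the reactant at its lowest located minimum at ωB97M-V/def2-TZVP//B3LYP-D3(BJ)/def2-SVP in the gas phase. The free energy of activation is the difference in free energy between the saddle point and the starting minimum, thermal and entropic terms included. Here it appears as a 40.1 kcal/mol barrier in free energy (harmonic, 1 atm) above the reactant at its lowest located minimum at ωB97M-V/def2-TZVP//B3LYP-D3(BJ)/def2-SVP in the gas phase. Treat the low modes differently and you have a 39.7 kcal/mol barrier in free energy (low modes after Grimme, 1 atm) above the reactant at its lowest located minimum at ωB97M-V/def2-TZVP//B3LYP-D3(BJ)/def2-SVP in the gas phase. With the other standard state the result is a 39.7 kcal/mol barrier in free energy (low modes after Grimme, 1 M) above the reactant at its lowest located minimum at ωB97M-V/def2-TZVP//B3LYP-D3(BJ)/def2-SVP in the gas phase.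

What do other levels give? Side by side, on the geometries optimised at B3LYP-D3(BJ)/def2-SVP, the saddle point's and those of the minima on both sides, the barrier in electronic energy above the reactant at its lowest located minimum in the gas phase comes to 32.0 kcal/mol at B3LYP-D3(BJ)/def2-SVP, 31.9 kcal/mol at B3LYP-D3(BJ)/6-31G(d), 32.4 kcal/mol at B3LYP-D3(BJ)/def2-TZVP, 39.1 kcal/mol at ωB97X-D/6-311+G(d,p) and 39.4 kcal/mol at ωB97M-V/def2-TZVP. Against the geometry's own level, in electronic energy in the gas phase, the change from B3LYP-D3(BJ)/def2-SVP to B3LYP-D3(BJ)/def2-TZVP//B3LYP-D3(BJ)/def2-SVP moves the barrier, counted from the reactant at its lowest located minimum, by 0.5 kcal/mol, which counts as about the same. Finally, in electronic energy in the gas phase, the change from B3LYP-D3(BJ)/def2-SVP to ωB97X-D/6-311+G(d,p)//B3LYP-D3(BJ)/def2-SVP raises the barrier, counted from the reactant at its lowest located minimum, by 7.1 kcal/mol.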